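For the step `C[N+:7](C)(C)[N-:1][C:2](=[O:6])[c:3]1cccc(Cl)c1>>C[N:7](C)C.Clc1ccc[c:3]([N:1]=[C:2]=[O:6])c1`, which bonds change between the labelled atoms, and what margin belongs on the barrier of a further step of its class? In the reactant `C[N+:7](C)(C)[N-:1][C:2](=[O:6])[c:3]1cccc(Cl)c1`, N7 carries three methyl groups and a formal positive charge, and it is bonded to N1, which carries a formal negative charge and no hydrogen. N1 is also bonded to C2, the carbonyl carbon, which bears O6 as its doubly bonded oxygen and C3 as its third neighbour. C3 is a carbon of a benzene ring, and the chlorine atom on that ring stands meta to C3. The step drawn here, read from left to right, is a Curtius-type rearrangement of an N-acyl aminimide, the carbon group passing from the acyl carbon to nitrogen as the tertiary amine leaves. N1-N7 breaks, and N7 departs with its three methyl groups as the neutral amine `CN(C)C`. C3-C2 breaks and C3-N1 forms, so the ring carbon C3 exchanges C2 for N1 as its neighbour outside the ring. C2-N1 rises to a double bond. The new molecule `[O:6]=[C:2]=[N:1][c:3]1cccc(Cl)c1` is an isocyanate: N1, now free of formal charge, bears C3 and C2 alone, and C2 stands between N1 and O6 with a double bond to each. In this class one molecule passes through the saddle point; level, geometries and harmonic frequencies: B3LYP-D3(BJ)/def2-SVP; an ideal gas, 298.15 K, 1 atm; barriers count from the reactant at its lowest located minimum. Three terms lead from the electronic barrier to the free energy of activation: zero-point energy, thermal enthalpy, and minus the temperature times the entropy, each as a change. The correction of -5.8 kcal/mol carries this step's electronic barrier, 36.1 kcal/mol, to the barrier in free energy, 30.3 kcal/mol. Four in five of 33 counted steps of the class show a correction from -6.1 kcal/mol to -5.3 kcal/mol, median -5.8 kcal/mol; this step's correction lies inside that range. Taking 5.8 kcal/mol off the electronic barrier of each of these steps gave the one in free energy to within 0.5 kcal/mol in at least four cases in five: the margin to keep. On this step the rule predicts 30.3 kcal/mol, the calculation finds 30.3 kcal/mol, 0.0 kcal/mol away, inside the margin.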